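At the saddle point of this step, which of the two new bonds is the shorter? Let us put the step on the board: `N#Cc1ccc([N:2]=[N+:4]=[N-:9])cc1.CO/[CH:3]=[CH:8]/C>>CO[C@H:3]1[N:2](c2ccc(C#N)cc2)[N:4]=[N:9][C@@H:8]1C`. The step drawn here, read from left to right, is a 1,3-dipolar cycloaddition of an azide to an alkene. Partner A is `N#Cc1ccc([N:2]=[N+:4]=[N-:9])cc1`, which bears N2, N4 and N9, and partner B is `C/[CH:8]=[CH:3]/OC`, which bears C3 and C8.

Now we read the drawing, atom by atom. N2 carries the aryl ring, and that ring has a cyano group para to it. N4 stands in the middle of the nitrogen chain with the formal plus charge, and N9 at its end has the formal minus charge. C3 bears the methoxy group and C8 bears the methyl group. Two bonds form, N2-C3 and N9-C8, so the three nitrogens and the two alkene carbons close a five-membered ring. C3-C8 drops to a single bond, and so does N2-N4.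

That leaves us with several open questions. Does one new bond run ahead of the other along the path, and is there any stop between the two ends? Which partner hands electrons to which? What does it cost to bend each partner into shape, and how high is the climb?

We go to the saddle point, and the optimised structure carries a single imaginary frequency of 286i cm-1. We put the ruler on the two gaps there, and N2-C3 at the transition state, 2.33 Å, is longer than N9-C8, 2.04 Å. For comparison, the finished ring has N2-C3 measuring 1.46 Å at the product end of the path and N9-C8 measuring 1.48 Å.

How far has each bond come in terms of electrons? Here we need one definition: the charges are IAO charges and the bond orders are of Wiberg's kind, in the IAO basis, at B3LYP-D3(BJ)/def2-SVP. N2-C3 stands at 23% of its change in bond order at the transition state, and N9-C8 stands at 43% of its change in bond order. As for the sequence, along the path N2-C3 lags behind N9-C8. And the two bonds that have to give way? The saddle point has a C3-C8 bond order of 1.43 at the transition state and an N2-N4 bond order of 1.36. Where on the path are we, and is there a stop along the way? The path has a single stage, and the transition state is early.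

Now for the direction of the electron flow. Partner B has given up 0.25 e of charge at the transition state, and partner A has taken up 0.25 e of charge at the transition state.

Energies come next, and we fix the convention on the board: what follows is free energy (harmonic, 1 M) at PBE0-D3(BJ)/def2-TZVP on geometries from B3LYP-D3(BJ)/def2-SVP in the gas phase, with each barrier counted from the complex of the two partners, wherever nothing else is named. What does the bending cost each partner? In the calculation, the electronic distortion energy of partner B at B3LYP-D3(BJ)/def2-SVP in the gas phase, 8.1 kcal/mol, is smaller than that of partner A, 24.7 kcal/mol. Next to that cost stands an electronic interaction energy of -21.9 kcal/mol between the two distorted partners at the transition state at B3LYP-D3(BJ)/def2-SVP in the gas phase.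

How high is the climb, then? The calculation puts it at a barrier that comes to 21.1 kcal/mol above the complex of the two partners, in free energy (harmonic, 1 M) at PBE0-D3(BJ)/def2-TZVP//B3LYP-D3(BJ)/def2-SVP in the gas phase. And where does the step end? The path closes with a reaction energy that comes to -21.8 kcal/mol between the minima at the two ends of the path, in free energy (harmonic, 1 M) at PBE0-D3(BJ)/def2-TZVP//B3LYP-D3(BJ)/def2-SVP in the gas phase.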